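Let me read the drawing. The step is `C1CC[CH:2]=[N+:3]([O-:5])C1.COC(=O)OC[C:4]#[CH:7]>>COC(=O)OC[C:4]1=[CH:7][C@H:2]2CCCC[N:3]2[O:5]1`.

C2 carries one hydrogen and is double-bonded to N3. N3 bears a formal positive charge and holds O5, which bears a formal negative charge. A chain of four methylene groups links C2 back to N3, which makes a six-membered ring. On the other partner, C7 is the terminal carbon and carries one hydrogen. C4 carries a methylene group, and through its oxygen that methylene holds the methyl carbonate group.

The step drawn here, read from left to right, is a 1,3-dipolar cycloaddition of a nitrone to an alkyne.

I commit to the bonds. Two bonds form: C2-C7 and O5-C4. C2-N3 drops to a single bond. C7-C4 is triple in the drawn reactant and double in the drawn product. At the saddle point the reacting atoms form a ring of five atoms.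

That saddle point and the minima on both sides were optimised at B3LYP-D3(BJ)/def2-SVP. Every other level is a single point on those structures. How high is the barrier at each level? And how far does each number lie from the one at the geometry's own level?

I fix the convention now: the setting, unless another is named: electronic energy, B3LYP-D3(BJ)/def2-SVP, the gas phase, with a barrier measured from the separated molecules. The calculation gives a barrier of 4.8 kcal/mol above the separated molecules, in electronic energy at B3LYP-D3(BJ)/def2-SVP in the gas phase.

Now the single points, one basis set after another. The saddle point comes out with a barrier of 11.0 kcal/mol above the separated molecules, in electronic energy at B3LYP/6-31G(d)//B3LYP-D3(BJ)/def2-SVP in the gas phase. Next stands a barrier of 11.7 kcal/mol above the separated molecules, in electronic energy at B3LYP/def2-SVP//B3LYP-D3(BJ)/def2-SVP in the gas phase. For the third single point I read a barrier of 7.3 kcal/mol above the separated molecules, in electronic energy at ωB97X-D/def2-SVP//B3LYP-D3(BJ)/def2-SVP in the gas phase.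

I turn to the two ends of the step. The geometry's own level has a reaction energy of -51.2 kcal/mol between the separate, relaxed molecules of the two sides, in electronic energy at B3LYP-D3(BJ)/def2-SVP in the gas phase. In the same order, the single points start with a reaction energy of -45.5 kcal/mol between the separate, relaxed molecules of the two sides, in electronic energy at B3LYP/6-31G(d)//B3LYP-D3(BJ)/def2-SVP in the gas phase. Then I have a reaction energy of -44.6 kcal/mol between the separate, relaxed molecules of the two sides, in electronic energy at B3LYP/def2-SVP//B3LYP-D3(BJ)/def2-SVP in the gas phase. The third is a reaction energy of -56.2 kcal/mol between the separate, relaxed molecules of the two sides, in electronic energy at ωB97X-D/def2-SVP//B3LYP-D3(BJ)/def2-SVP in the gas phase.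

Back to the barrier, level against level, in the same order. With B3LYP-D3(BJ)/def2-SVP as the reference, B3LYP/6-31G(d)//B3LYP-D3(BJ)/def2-SVP gives a barrier, counted from the separated molecules, that is 6.2 kcal/mol higher, in electronic energy in the gas phase. Next in line is the dispersion term itself: at B3LYP-D3(BJ)/def2-SVP, in electronic energy, the D3(BJ) dispersion term lowers the barrier, counted from the separated molecules, by 6.9 kcal/mol. One level remains: with B3LYP-D3(BJ)/def2-SVP as the reference, ωB97X-D/def2-SVP//B3LYP-D3(BJ)/def2-SVP gives a barrier, counted from the separated molecules, that is 2.5 kcal/mol higher, in electronic energy in the gas phase. Outside that comparison, ωB97M-V/def2-TZVP, which benchmarks usually find more accurate, gives this step a barrier of 9.4 kcal/mol and a reaction energy of -51.2 kcal/mol on the same geometries.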